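Exam question: for the step `CC(=O)O[C:8](=[CH2:2])[CH2:3][N+:4](C)(C)[O-:9]>>CC(=O)O[C:8]([CH2:2][O:9][N:4](C)C)=[CH2:3]`, how high is the barrier at each of several levels of theory on one set of geometries, and how far does each value stand from the value at the geometry's own level?

The bond to be made is C2-O9, and the bond to be broken is C3-N4. In the reactant, N4 carries two methyl groups and C3, with a positive formal charge, and O9 sits on N4 with a negative formal charge. C3 is joined to C8, which bears the acetoxy group and is the inner carbon of the double bond to the methylene end C2. As drawn, C2-C8 drops to a single bond and C8-C3 rises to a double bond. O9 stays on N4 and gains C2 as its second neighbour, and the two formal charges are gone in the product. The step drawn here, read from left to right, is a [2,3]-Meisenheimer rearrangement of an allylic amine oxide.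

The saddle point and the minima on both sides were optimised at B3LYP-D3(BJ)/def2-SVP, and every other level is a single point on those geometries. How high is the saddle point at each level? What does the reaction energy come to at each? How far does each barrier stand from the one at the geometry's own level?

For all that follows, unless something else is named, barriers are counted from the reactant at its lowest located minimum and given in electronic energy, in the gas phase, at B3LYP-D3(BJ)/def2-SVP. The geometry's own level comes first, with a 15.7 kcal/mol barrier above the reactant at its lowest located minimum, in electronic energy at B3LYP-D3(BJ)/def2-SVP in the gas phase. Three of the single-point levels share one functional and differ in basis set. The first of them yields a 27.0 kcal/mol barrier above the reactant at its lowest located minimum, in electronic energy at M06-2X/6-31G(d)//B3LYP-D3(BJ)/def2-SVP in the gas phase. The second yields a 28.6 kcal/mol barrier above the reactant at its lowest located minimum, in electronic energy at M06-2X/6-311+G(d,p)//B3LYP-D3(BJ)/def2-SVP in the gas phase. The third yields a 28.8 kcal/mol barrier above the reactant at its lowest located minimum, in electronic energy at M06-2X/def2-TZVP//B3LYP-D3(BJ)/def2-SVP in the gas phase. The remaining level, with another functional, gives a 24.4 kcal/mol barrier above the reactant at its lowest located minimum, in electronic energy at ωB97X-D/def2-TZVP//B3LYP-D3(BJ)/def2-SVP in the gas phase.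

Now the two ends of the step, in the same order. The geometry's own level has a reaction energy of -13.8 kcal/mol between the reactant and the product, each at its lowest located minimum, in electronic energy at B3LYP-D3(BJ)/def2-SVP in the gas phase. The first of the three basis sets gives a reaction energy of -12.4 kcal/mol between the reactant and the product, each at its lowest located minimum, in electronic energy at M06-2X/6-31G(d)//B3LYP-D3(BJ)/def2-SVP in the gas phase. The second gives a reaction energy of -9.1 kcal/mol between the reactant and the product, each at its lowest located minimum, in electronic energy at M06-2X/6-311+G(d,p)//B3LYP-D3(BJ)/def2-SVP in the gas phase. The third gives a reaction energy of -9.3 kcal/mol between the reactant and the product, each at its lowest located minimum, in electronic energy at M06-2X/def2-TZVP//B3LYP-D3(BJ)/def2-SVP in the gas phase. The remaining level gives a reaction energy of -11.2 kcal/mol between the reactant and the product, each at its lowest located minimum, in electronic energy at ωB97X-D/def2-TZVP//B3LYP-D3(BJ)/def2-SVP in the gas phase.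

Next come the shifts of the barrier against the geometry's own level, again in that order. For the first basis set, from B3LYP-D3(BJ)/def2-SVP to M06-2X/6-31G(d)//B3LYP-D3(BJ)/def2-SVP the barrier, counted from the reactant at its lowest located minimum, rises by 11.3 kcal/mol; both barriers are in electronic energy in the gas phase. For the second, from B3LYP-D3(BJ)/def2-SVP to M06-2X/6-311+G(d,p)//B3LYP-D3(BJ)/def2-SVP the barrier, counted from the reactant at its lowest located minimum, rises by 12.9 kcal/mol; both barriers are in electronic energy in the gas phase. For the third, from B3LYP-D3(BJ)/def2-SVP to M06-2X/def2-TZVP//B3LYP-D3(BJ)/def2-SVP the barrier, counted from the reactant at its lowest located minimum, rises by 13.1 kcal/mol; both barriers are in electronic energy in the gas phase. For the remaining level, from B3LYP-D3(BJ)/def2-SVP to ωB97X-D/def2-TZVP//B3LYP-D3(BJ)/def2-SVP the barrier, counted from the reactant at its lowest located minimum, rises by 8.7 kcal/mol; both barriers are in electronic energy in the gas phase.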